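The bonds to be made and broken are read from the labels of the reaction `C=CC[N+:2](=[CH2:5])[O-:1].O=C[CH:8]=[CH2:3]>>C=CC[N:2]1[CH2:5][C@@H:8](C=O)[CH2:3][O:1]1`. The step drawn here, read from left to right, is a 1,3-dipolar cycloaddition of a nitrone to an alkene. Two bonds have to be made, C5-C8 and O1-C3, and the drawn structures show no bond that breaks outright. C5-N2 drops to a single bond, and C8-C3 drops to a single bond. The nitrone `C=CC[N+:2](=[CH2:5])[O-:1]` brings three reacting atoms in a row: O1, N2 and C5. O1 bears the formal negative charge and is bonded to N2 alone. N2 bears the formal positive charge and carries, besides O1 and C5, an allyl group, whose carbon-carbon double bond is the same on both sides of the arrow. C5 is a methylene end, double-bonded to N2 and bearing two hydrogens. The second molecule, propenal `O=C[CH:8]=[CH2:3]`, brings two reacting atoms, the alkene carbons C8 and C3. C3 is its methylene end, with two hydrogens and the double bond to C8. C8 bears one hydrogen and the aldehyde group, which stays as drawn through the step. The aldehyde-bearing carbon is therefore joined to the carbon of the nitrone, and the unsubstituted alkene end to its oxygen. At the saddle point the reacting atoms form a ring of five atoms, and the transition state is exo, with the aldehyde's carbonyl group s-trans to the reacting C8-C3 double bond. The product `C=CC[N:2]1[CH2:5][C@@H:8](C=O)[CH2:3][O:1]1` holds a new saturated five-membered ring of N2, C5, C8, C3 and O1. Both formal charges are gone, N2 keeps its allyl group, and C8 is now a stereocentre bearing the aldehyde group, drawn with a defined configuration. Geometries from B3LYP-D3(BJ)/def2-SVP; on them electronic energies in the gas phase, barriers from the separated molecules. At M06-2X/def2-TZVP this step's barrier is 7.3 kcal/mol, at ωB97M-V/def2-TZVP 7.3 kcal/mol: a move by 0.0 kcal/mol. Of its class 299 steps are computed alike: for them that move has a median of -0.7 kcal/mol, and eight of ten lie between -1.3 kcal/mol and -0.2 kcal/mol: this step lies over the upper end of that span. Add the class's median to a barrier at M06-2X/def2-TZVP: in eight of ten or more of these steps the sum lay within 0.6 kcal/mol of the barrier at ωB97M-V/def2-TZVP; on a next step of the class allow for as much. This step's own sum, 6.6 kcal/mol, misses its barrier at ωB97M-V/def2-TZVP by 0.7 kcal/mol: more than the allowance; with nothing added the two barriers lie 0.0 kcal/mol apart; this step is one of the 299 steps counted.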